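The first look goes to the drawn step: `CC[C:5](=O)[O:4]/[CH:3]=[N:2]/C1CC1>>CC[C:5](=O)[N:2](C1CC1)[CH:3]=[O:4]`. The forecaster thought of a propanoyl group moving from oxygen to nitrogen. As drawn, from left to right, this step is a Mumm rearrangement.

On the left, N2 is doubly bonded to C3 and also carries the cyclopropyl ring. C3 holds one hydrogen and is singly bonded to O4, and O4 is bonded to C5, the carbonyl carbon of the propanoyl group. On the right, N2 is bonded to three carbons: C3, C5 and one carbon of the cyclopropyl ring. C3 has become a formyl carbon with O4 as its doubly bonded oxygen. Reading across the arrow, N2-C5 forms and O4-C5 breaks. C3-O4 rises to a double bond and C3-N2 drops to a single bond. The ethyl group on C5 and the cyclopropyl ring on N2 come through as drawn, and C5 keeps its carbonyl oxygen.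

The forecaster reasoned that N2 would attack C5 while O4 would let go of that carbon. It pictured both events inside one tight ring of N2, C3, O4 and C5. The lone pair on N2 would have to twist toward C5. The cyclopropyl group should stay out of the way of that approach, and the ethyl group on C5 should neither help nor hurt. The forecaster argued that the cramped angles of the ring would govern the height of the barrier. It judged that height by comparison with other acyl shifts through small rings. The tight ring should also force both partial bonds to be stretched at once. The forecaster assigned each of them a length of its own for the saddle point. The forecaster concluded that both bonds would be roughly midway and that the transition state would be central.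

Now for the calculation itself. Here the level is ωB97M-V/def2-TZVP//B3LYP-D3(BJ)/def2-SVP in the gas phase, energies are told in electronic energy and a barrier is measured from the reactant at its lowest located minimum, save where something else is named. The search ends at a saddle point with a single imaginary frequency of 372i cm-1. The climb to it comes to a 27.0 kcal/mol barrier in electronic energy above the reactant at its lowest located minimum at ωB97M-V/def2-TZVP//B3LYP-D3(BJ)/def2-SVP in the gas phase. The blind forecast of 27.0 kcal/mol for the barrier in electronic energy above the reactant at its lowest located minimum at ωB97M-V/def2-TZVP//B3LYP-D3(BJ)/def2-SVP in the gas phase was exactly right, which counts as a hit.

What do the two changing bonds look like up there? The new bond between nitrogen and the acyl carbon finishes as N2-C5 at 1.42 Å at the product end of the path. The saddle point has N2-C5 at 1.92 Å at the transition state. The forecast of 1.80 Å for N2-C5 was 0.12 Å too short, which counts as a hit. The old bond between oxygen and the acyl carbon starts as O4-C5 at 1.39 Å at the reactant end of the path. The optimised saddle point has O4-C5 at 1.81 Å at the transition state. The forecast of 1.70 Å for O4-C5 was 0.11 Å too short, which counts as a hit.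

Lengths are one measure, and bond orders and charges are another. Bond orders are Wiberg bond orders in the IAO basis and charges are IAO charges, at B3LYP-D3(BJ)/def2-SVP. The two bonds inside the old imine and ester link come out with a bond order of 1.33 for C3-O4 at the transition state and a bond order of 1.58 for C3-N2. Next, the charges on the three ring atoms that do the work. The oxygen has -0.31 e on O4 at the reactant end of the path, then -0.44 e on O4 at the transition state. The nitrogen has -0.31 e on N2 at the reactant end of the path, then -0.28 e on N2 at the transition state. The acyl carbon has 0.52 e on C5 at the reactant end of the path, then 0.50 e on C5 at the transition state.

Back to the two bonds that are made and broken, where the computed saddle point shows a bond order of 0.41 for N2-C5 and a bond order of 0.44 for O4-C5. As for the motion across the top, of the stretching of the two forming and breaking bonds in the imaginary mode, N2-C5 makes up 39%. For the partner bond, of the stretching of the two forming and breaking bonds in the imaginary mode, O4-C5 makes up 61%. How far has each bond come? N2-C5 has made 38% of its change in bond order at the transition state. On the oxygen side, O4-C5 has made 55% of its change in bond order. The two forming and breaking bonds have made 47% of their change in bond order on average, with a synchronicity of 0.81 at the transition state. The blind forecast that the transition state would be central holds: the saddle point is central.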